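`F[B-:3](F)([CH2:7][CH:4]=[CH2:9])[N+:8](CC1CC1)=[CH2:2]`

Let us begin with the ring on the board: six atoms in the order B3, C7, C4, C9, C2, N8, open at one place only, the gap between C9 and C2. Here is the step as drawn: `F[B-:3](F)([CH2:7][CH:4]=[CH2:9])[N+:8](CC1CC1)=[CH2:2]>>F[B:3](F)[N:8](CC1CC1)[CH2:2][CH2:9][CH:4]=[CH2:7]`. As drawn, from left to right, this step is a transfer of the allyl group from boron to the imine carbon within the adduct of an allylborane with an imine, over a ring of six, giving an aminoborane.

Take the left side atom by atom. B3 carries two fluorines, C7 and N8, and it has a formal negative charge. N8 has the formal positive charge, the cyclopropylmethyl group and a double bond to C2. C7 is a methylene carbon bonded to C4, and C4 is double-bonded to the terminal carbon C9. So C9 and C2 face each other across the gap, each a methylene end of a double bond.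

Now the right side. C9-C2 forms and C7-B3 breaks. In the same step C9-C4 drops to a single bond, C4-C7 rises to a double bond and N8-C2 drops to a single bond. On this side B3 and N8 carry no formal charge, B3 has three neighbours, and the chain hangs from N8 through C2. The cyclopropylmethyl group stands outside the ring of six, and none of its bonds changes as drawn.

Two things are open on our board: how high the path climbs between these two drawings, and where on the way its top lies. We fix our terms for both. The setting, unless another is named: electronic energy, B3LYP-D3(BJ)/def2-SVP, the gas phase, with a barrier measured from the minimum at the reactant end of the path. This step's numbers are for its boat transition state. The bond orders are of Wiberg's kind, in the IAO basis.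

We keep our eyes on two bonds, C9-C2 across the gap and C7-B3 at the boron. In the calculation, the point at 1% of the stretch of the path in which the bonds change has an electronic energy at B3LYP-D3(BJ)/def2-SVP in the gas phase of 3.0 kcal/mol above the minimum at the reactant end of the path, with 2.81 Å for C9-C2 (bond order 0.06), 1.68 Å for C7-B3 (0.81). Along the path the bonds change in one stage.

Where does the transition state lie? The transition state is reached at 47% of the stretch of the path in which the bonds change. And how high is it? The calculation gives a 10.9 kcal/mol barrier at B3LYP-D3(BJ)/def2-SVP in the gas phase, in electronic energy, above the minimum at the reactant end of the path. Beside it stands a 15.0 kcal/mol barrier at ωB97M-V/def2-TZVP//B3LYP-D3(BJ)/def2-SVP in the gas phase, in electronic energy, above the minimum at the reactant end of the path. What is the position of this transition state between the two ends, judged by the forming and breaking bonds? At the transition state the two forming and breaking bonds stand, on average, at 42% of their change in bond order; under 40% counts as early and over 60% as late, so it is central; the per cent of the stretch measures something else, the place on the way.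

We return to C9-C2 and C7-B3. On the computed path, the point at 77% of the stretch of the path in which the bonds change has an electronic energy at B3LYP-D3(BJ)/def2-SVP in the gas phase of 4.1 kcal/mol below the minimum at the reactant end of the path, with 1.76 Å for C9-C2 (bond order 0.85), 2.28 Å for C7-B3 (0.15). From the point at 77% of that stretch the energy has 21.0 kcal/mol yet to fall to the minimum at the product end of the path. The step comes out with a -25.1 kcal/mol reaction energy at B3LYP-D3(BJ)/def2-SVP in the gas phase, in electronic energy, between the minima at the two ends of the path.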